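Two new carbon-carbon bonds have to be made in `C[C:9]#[N+:3][CH2-:4].FC(F)[C:6]1=[CH:8]CCCC1>>C[C:9]1=[N:3][CH2:4][C@:6]2(C(F)F)CCCC[C@H:8]12`: C9-C8 and C4-C6. No bond has to break outright. The step drawn here, read from left to right, is a 1,3-dipolar cycloaddition of a nitrile ylide to an alkene. The reacting chain of the ylide `[CH2-:4][N+:3]#[C:9]C` runs from C9, which carries a methyl group, through N3 to C4, a methylene carbon. As drawn, C9 is triply bonded to N3, N3 holds a formal positive charge and C4 a formal negative charge. The alkene `FC(F)[C:6]1=[CH:8]CCCC1` is a six-membered carbocycle with one ring double bond. That double bond joins C6 and C8; C6 bears the difluoromethyl group, and C8 bears a hydrogen. The two ends of the ylide therefore have to meet the two ends of the double bond: C9 bonds to C8, and C4 bonds to C6. In the same step C8-C6 drops to a single bond, and the triple bond at N3 appears as a double bond in the product. The product `CC1=NC[C@]2(C(F)F)CCCC[C@H]12` carries a new five-membered ring fused to the six-membered carbocycle.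

What remains open lies on the path: the height of the barrier, the place of the transition state, and the timing of the two new bonds. For the path, the setting, unless another is named: electronic energy, B3LYP-D3(BJ)/def2-SVP, the gas phase, with a barrier measured from the complex of the two partners. For the bonds, the charges are IAO charges and the bond orders are of Wiberg's kind, in the IAO basis. The distances to watch are C9-C8 and C4-C6. 24% into the stretch of the path in which the bonds change, the electronic energy at B3LYP-D3(BJ)/def2-SVP in the gas phase stands at 10.5 kcal/mol above the complex of the two partners; C9-C8 is 2.54 Å long (bond order 0.13), C4-C6 is 2.72 Å long (0.10).

How high is the barrier? The calculation gives a barrier of 12.2 kcal/mol at B3LYP-D3(BJ)/def2-SVP in the gas phase, in electronic energy, above the complex of the two partners. Beside it stands a barrier of 13.7 kcal/mol at ωB97M-V/def2-TZVP//B3LYP-D3(BJ)/def2-SVP in the gas phase, in electronic energy, above the complex of the two partners. Where does the transition state lie? The transition state is reached at 40% of the stretch of the path in which the bonds change. Judged by how far the bond changes have come at the transition state, 25% on average (under 40% early, over 60% late), the transition state is early; the per cent of the stretch says where it lies on the way, which is another measure. And how do the two new bonds stand at that point? At the transition state, C9-C8 and C4-C6 are about equally far along.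

Do C9-C8 and C4-C6 change together along the path, or one after the other? Along the path C9-C8 and C4-C6 change together. In numbers, C9-C8 reaches half of its change at 56% of the stretch of the path in which the bonds change, and C4-C6 reaches half of its change at 57% of that stretch. Overall, the path runs in one stage.

The same two distances, C9-C8 and C4-C6, are the ones to read at the next point. 97% into the stretch of the path in which the bonds change, the electronic energy at B3LYP-D3(BJ)/def2-SVP in the gas phase stands at 39.0 kcal/mol below the complex of the two partners; C9-C8 is 1.72 Å long (bond order 0.91), C4-C6 is 1.70 Å long (0.90). The path goes on beyond the point at 97% of that stretch: the energy there is still 23.9 kcal/mol above the minimum at the product end of the path. The step has a reaction energy of -62.9 kcal/mol at B3LYP-D3(BJ)/def2-SVP in the gas phase, in electronic energy, between the minima at the two ends of the path. On the same geometries the more reliable ωB97M-V/def2-TZVP gives this step a reaction energy of -71.4 kcal/mol.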